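In `C[B:6](C)[C@H:9]1[CH:8]=[CH:3][C:2](c2ccc(Cl)cc2)=[CH:4]1>>C[B:6](C)[C@@H:8]1[CH:9]=[CH:4][C:2](c2ccc(Cl)cc2)=[CH:3]1`, one bond has to be made, B6-C8, and one has to be broken, B6-C9. As drawn, from left to right, this step is a [1,5]-sigmatropic shift of a boryl group around a cyclopentadiene ring. The two sides of this step are mirror images of one molecule, which a drawing without stereo marks does not show: the step is degenerate. The reactant is a substituted cyclopentadiene with its five ring carbons running C9, C8, C3, C2, C4 and back to C9. C9 is the saturated ring carbon: it bears one hydrogen and the boron B6, and B6 carries two methyl groups beside C9. The two double bonds of the ring are C8-C3 and C2-C4. C2 bears a para-chlorophenyl group, and C8, C3 and C4 bear one hydrogen each. Of the two ring neighbours of C9, C4 is bonded to the aryl-bearing C2, and C8, the carbon that receives the boron, is bonded to C3. With the boron on C8, C8-C3 drops to a single bond, C2-C4 drops to a single bond, C9-C4 rises to a double bond and C3-C2 rises to a double bond. The product has C8 as its saturated ring carbon, bearing one hydrogen and the dimethylboryl group, and C9 as an alkene carbon with one hydrogen. The geometries come from B3LYP-D3(BJ)/def2-SVP; the barriers, electronic energies in the gas phase, count from the reactant at its lowest located minimum. Between B3LYP-D3(BJ)/def2-SVP and ωB97M-V/def2-TZVP this step's barrier moves by -0.6 kcal/mol: from 4.7 kcal/mol to 4.1 kcal/mol. In its class the 92 steps computed alike have a median move of -0.7 kcal/mol; eight of ten are found in the span from -2.2 kcal/mol to +0.2 kcal/mol: this step lies inside that span. The steps scatter around the class's median move, -0.7 kcal/mol, by more than its size, so mind the allowance first; the barrier at ωB97M-V/def2-TZVP of a next step computed alike is estimated by its barrier at B3LYP-D3(BJ)/def2-SVP with the class's median added, give or take 1.5 kcal/mol: among the steps counted the allowance covered eight of ten or more. Left as it stands, this step's 4.7 kcal/mol at B3LYP-D3(BJ)/def2-SVP lies 0.6 kcal/mol from its barrier at ωB97M-V/def2-TZVP; the median puts the sum at 4.0 kcal/mol, a distance of 0.1 kcal/mol: within the allowance. The 92 steps counted do not include this step.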